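Notes to self on this cycloaddition. Start with what is drawn: the dipole `C[N+:9](=[CH2:6])[N-:7]C(=O)C(F)(F)F` and the alkyne `c1cncc([C:5]#[CH:2])c1`. In the dipole, C6 is a methylene end, carrying two hydrogens and double-bonded to N9. N9 holds the formal plus charge and a methyl group. N7 is the other end of the dipole, with the formal minus charge and the trifluoroacetyl group. On the alkyne, C2 is the terminal carbon with its one hydrogen, and C5 carries the pyridine ring.

The two ends of the dipole have to bond to the two alkyne carbons, and there are two ways to match them up. On the substituted carbon at nitrogen path, `C[N+:9](=[CH2:6])[N-:7]C(=O)C(F)(F)F.c1cncc([C:5]#[CH:2])c1>>C[N:9]1[CH2:6][CH:2]=[C:5](c2cccnc2)[N:7]1C(=O)C(F)(F)F`, C6-C2 forms and N7-C5 forms. On the substituted carbon at carbon path, `C[N+:9](=[CH2:6])[N-:7]C(=O)C(F)(F)F.c1cncc([C:5]#[CH:2])c1>>C[N:9]1[CH2:6][C:5](c2cccnc2)=[CH:2][N:7]1C(=O)C(F)(F)F`, C6-C5 forms and N7-C2 forms. Each product is a five-membered ring. In both cases C6-N9 drops to a single bond and the alkyne bond between C2 and C5 drops to a double bond. The pyridine ring ends up next to the acylated N7 in `C[N:9]1[CH2:6][CH:2]=[C:5](c2cccnc2)[N:7]1C(=O)C(F)(F)F` and next to the C6 methylene in `CN1CC(c2cccnc2)=CN1C(=O)C(F)(F)F`.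

The forecaster reasoned that the trifluoroacetyl group would lower the orbitals of the dipole. It expected the empty orbital of the dipole to sit mainly on C6 and the filled orbital of the alkyne to sit mainly on C2. That pairing would put C6 next to C2 and leave C5 to close onto N7. The forecaster pictured the carbon-carbon bond running ahead of the carbon-nitrogen bond. It reasoned that C5 would then be the alkyne carbon left unbonded and that the pyridine ring would stabilise it. The forecaster judged that having the pyridine-bearing C5 beside the acylated N7 would trim the margin. The forecaster expected that the substituted carbon at nitrogen path would have the lower barrier.

For the energies from here on, unless something else is named, barriers are counted from the separated molecules and given in electronic energy, in the gas phase, at ωB97M-V/def2-TZVP//B3LYP-D3(BJ)/def2-SVP. The blind forecast that the substituted carbon at nitrogen path would have the lower barrier does not hold: the barrier in electronic energy above the separated molecules at ωB97M-V/def2-TZVP//B3LYP-D3(BJ)/def2-SVP in the gas phase on the substituted carbon at carbon path, 11.5 kcal/mol, and that on the substituted carbon at nitrogen path, 10.6 kcal/mol, are about the same.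

Now to the saddle points, with a word on terms first: by bond order is meant the Wiberg bond order in the IAO basis, by charge the IAO charge, at B3LYP-D3(BJ)/def2-SVP. Take the substituted carbon at nitrogen path. Its saddle point has lengths of 2.00 Å for C6-C2 and 2.89 Å for N7-C5 at the transition state of the substituted carbon at nitrogen path. Of the two new bonds on this path, C6-C2 is further along than N7-C5 at the transition state of the substituted carbon at nitrogen path. The substituted carbon at carbon path comes with lengths of 2.19 Å for C6-C5 and 2.27 Å for N7-C2 at the transition state of the substituted carbon at carbon path. As for position along the path, the transition state is early in both paths.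

Where does that leave the two paths? Setting the two barriers side by side, the barrier in electronic energy above the separated molecules at ωB97M-V/def2-TZVP//B3LYP-D3(BJ)/def2-SVP in the gas phase of the substituted carbon at nitrogen path and that of the substituted carbon at carbon path lie 0.9 kcal/mol apart, which counts as about the same. The substituted carbon at nitrogen path and the substituted carbon at carbon path lie too close to name a winner.

Now the products. The reaction energy in electronic energy between the separate, relaxed molecules of the two sides at ωB97M-V/def2-TZVP//B3LYP-D3(BJ)/def2-SVP in the gas phase on the substituted carbon at carbon path, -58.4 kcal/mol, and that on the substituted carbon at nitrogen path, -58.5 kcal/mol, are about the same.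

What about the charges at the two saddle points? Start with the methylene end of the dipole. The charge on C6 at the transition state of the substituted carbon at carbon path, -0.15 e, and that at the transition state of the substituted carbon at nitrogen path, -0.15 e, are about the same. At the acylated end, the charge on N7 at the transition state of the substituted carbon at carbon path, -0.30 e, is more positive than that at the transition state of the substituted carbon at nitrogen path, -0.35 e. Over on the alkyne carbons, the calculation has a charge of -0.22 e on C2 at the transition state of the substituted carbon at nitrogen path and a charge of 0.02 e on C5. The other path has a charge of -0.17 e on C2 at the transition state of the substituted carbon at carbon path and a charge of -0.08 e on C5.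

One last pair of numbers for the notes: the barrier in electronic energy above the separated molecules at B3LYP-D3(BJ)/def2-SVP in the gas phase on the substituted carbon at nitrogen path, 2.2 kcal/mol, is lower than that on the substituted carbon at carbon path, 7.4 kcal/mol.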